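`[CH3:6][OH:1].C[C:3](C)=[N:5]c1ccccc1Cl`

Two bonds have to be made, H6-C3 and H1-N5, and two have to be broken, H6-C6 and O1-H1, in the reaction as drawn: `[CH3:6][OH:1].C[C:3](C)=[N:5]c1ccccc1Cl>>[CH2:6]=[O:1].C[CH:3](C)[NH:5]c1ccccc1Cl`. The step drawn here, read from left to right, is an uncatalysed transfer of two hydrogens from an alcohol to an imine. The alcohol on the left, `[CH3:6][OH:1]`, is methanol: C6 carries three hydrogens, H6 among them, and is joined to O1, which carries H1. The imine beside it, `C[C:3](C)=[N:5]c1ccccc1Cl`, has C3 doubly bonded to N5. C3 also bears two methyl groups, and N5 bears a benzene ring with a chlorine on the ring carbon next to the one joined to N5. On the right stand formaldehyde, `[CH2:6]=[O:1]`, and the secondary amine `C[CH:3](C)[NH:5]c1ccccc1Cl`. H6 passes from C6 to C3, and H1 passes from O1 to N5. The two hydrogens thus leave the neighbouring atoms C6 and O1 and arrive on the neighbouring atoms C3 and N5. C6-O1 rises to a double bond, and C6 is left with two hydrogens. C3-N5 drops to a single bond. In the amine, C3 has four single bonds, to the two methyl groups, the former H6 and N5, and N5 has three, to C3, the ring and the former H1. Both levels are run on one set of geometries, from B3LYP-D3(BJ)/def2-SVP; a reaction energy is the difference between the separate, relaxed molecules of the two sides; the comparison is of electronic energies in the gas phase. At B3LYP-D3(BJ)/def2-SVP this step's reaction energy is -3.5 kcal/mol; at B3LYP-D3(BJ)/def2-TZVP it is -0.2 kcal/mol; the shift is +3.3 kcal/mol. Over 168 counted steps of this class, the shift has its median at +2.1 kcal/mol; +1.2 kcal/mol to +3.2 kcal/mol holds eight of ten; among those counted, this step lies over that span. For a further step of this class, add 2.1 kcal/mol to the value at B3LYP-D3(BJ)/def2-SVP, and the result estimates that step's reaction energy at B3LYP-D3(BJ)/def2-TZVP; 1.1 kcal/mol is the margin, as far as that span reaches from the median; what the margin covers is the shift's spread among the counted steps, not the error of either level. For this step the rule yields -3.5 kcal/mol plus 2.1 kcal/mol, that is -1.4 kcal/mol; the value computed at B3LYP-D3(BJ)/def2-TZVP is -0.2 kcal/mol, a gap of 1.2 kcal/mol, outside the margin.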